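Of the two bonds that have to break in this step, which one gives way sooner?

The step as drawn is `COc1cccc(-c2cc3[c:8]([C:3](=[O:2])[O-:1])[n:9][o:7][c:4]3cc2F)c1>>COc1cccc(-c2cc([C:8]#[N:9])[c:4]([O-:7])cc2F)c1.[C:3](=[O:2])=[O:1]`.

As drawn, from left to right, this step is a Kemp decarboxylation, in which a 1,2-benzisoxazole-3-carboxylate loses carbon dioxide as the N-O bond breaks, drawn as one step.

The drawn structures name the two bonds that break. C3-C8 ties the carboxylate carbon to the five-membered ring, and N9-O7 lies inside that ring. On the product side, C8 and N9 make up the cyano group, O7 stays on C4, and C3 leaves with O1 and O2 as carbon dioxide. The negative charge starts on O1 and ends on O7. The fluorine and the methoxy-substituted phenyl group sit on neighbouring carbons of the benzene ring, and neither stands on a reacting atom.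

How much do the two bonds stretch on the way to the saddle point? The optimised reactant has C3-C8 measuring 1.53 Å at the reactant end of the path and N9-O7 measuring 1.41 Å. The saddle point shows 1.79 Å for C3-C8 and 2.10 Å for N9-O7 at the transition state.

Which of the pair has come further? By bond order is meant the Wiberg bond order in the IAO basis, by charge the IAO charge, at B3LYP-D3(BJ)/ma-def2-SVP (with p functions on hydrogen). In these terms, the bond order of N9-O7 at the transition state, 0.37, is smaller than that of C3-C8, 0.52. Measured against the whole change, N9-O7 stands at 66% of its change in bond order at the transition state, while C3-C8 stands at 43% of its change in bond order. At the transition state, C3-C8 is less advanced than N9-O7, and along the path N9-O7 changes before C3-C8.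

What has become of the groups that emerge from these breaks? The departing carbon dioxide unit has O1-C3 with a bond order of 1.65 at the transition state and C3-O2 with a bond order of 1.66. The nascent cyano group has C8-N9 with a bond order of 2.12.

How much of the negative charge has reached O7 by this point? The calculation places a charge of -0.20 e on O7 at the reactant end of the path and a charge of -0.50 e on O7 at the transition state.

Does the path pause anywhere between the two breaks? In the calculation, the path runs in one stage.

Where does the saddle point lie between the two ends? The two breaking bonds have made 55% of their change in bond order on average at the transition state, and this is a central transition state.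

How high is the climb to it? Unless something else is named, barriers are counted from the minimum at the reactant end of the path and given in free energy (low modes after Grimme, 1 M), in a conductor-like polarizable continuum model of acetonitrile, at ωB97M-V/def2-TZVP//B3LYP-D3(BJ)/ma-def2-SVP (with p functions on hydrogen); the geometries were optimised in that medium too. The calculation gives a barrier of 23.4 kcal/mol at ωB97M-V/def2-TZVP//B3LYP-D3(BJ)/ma-def2-SVP (with p functions on hydrogen) in a conductor-like polarizable continuum model of acetonitrile, in free energy (low modes after Grimme, 1 M), above the minimum at the reactant end of the path.

And where does the step end? The path closes with a -33.6 kcal/mol reaction energy at ωB97M-V/def2-TZVP//B3LYP-D3(BJ)/ma-def2-SVP (with p functions on hydrogen) in a conductor-like polarizable continuum model of acetonitrile, in free energy (low modes after Grimme, 1 M), between the minima at the two ends of the path.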